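I begin at the carbon that carries the most. In `C[C:4](C=O)=[CH2:2]`, C4 bears a methyl group and a formyl group, and it is doubly bonded to C2. C2 is a plain methylene end with nothing on it. C4 has no hydrogen, so it will be a quaternary centre in any product. The partner is `[CH:9]#[N+:3][CH2-:6]`, a chain of three heavy atoms. C9 holds one hydrogen and is triply bonded to N3. N3 carries the positive charge. C6 is a methylene end with the negative charge.

So the chain has two ends and the alkene has two carbons. Two bonds form, and there are two ways of pairing the ends. I write both down. Path 2 is `[CH:9]#[N+:3][CH2-:6].C[C:4](C=O)=[CH2:2]>>C[C@@:4]1(C=O)[CH:9]=[N:3][CH2:6][CH2:2]1`. There C9-C4 forms and C6-C2 forms. Path 1 is `[CH:9]#[N+:3][CH2-:6].C[C:4](C=O)=[CH2:2]>>C[C@:4]1(C=O)[CH2:6][N:3]=[CH:9][CH2:2]1`. There C9-C2 forms and C6-C4 forms. On each path C2-C4 drops to a single bond, and N3-C9 drops from a triple to a double bond. Each product holds a five-membered ring. In `C[C@@:4]1(C=O)[CH:9]=[N:3][CH2:6][CH2:2]1` the ring runs C4, C9, N3, C6, C2. In `C[C@@:4]1(C=O)[CH2:2][CH:9]=[N:3][CH2:6]1` it runs C4, C6, N3, C9, C2. That is the whole fork.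

Which pairing should have the lower barrier? The forecaster reasoned that C6 would be the strongly nucleophilic end of the dipole, which is probably a mistake, as the nucleophilic end of this nitrile ylide is usually taken to be C9. On that premise it thought that C9 would carry far less density. The forecaster argued that the carbonyl would polarise the double bond and would make C2 the natural site of attack. Path 2 should let C6 reach that terminal carbon. C9 should then close onto C4 late. Path 1 would ask C6 to attack C4, the less electrophilic end. The methyl and the aldehyde on C4 should stand in the way of that attack. On the same premise about the dipole, C9 would gain little at C2. The forecaster expected that path 2 would have the clearly lower barrier. It guessed a size for the gap as well.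

A word on the energies: barriers are counted from the separated molecules; unless something else is named they are given in electronic energy, in the gas phase, at ωB97M-V/def2-TZVP//B3LYP-D3(BJ)/def2-SVP. The blind forecast that path 2 would have the lower barrier does not hold: the barrier in electronic energy above the separated molecules at ωB97M-V/def2-TZVP//B3LYP-D3(BJ)/def2-SVP in the gas phase on path 1, 2.7 kcal/mol, is lower than that on path 2, 3.8 kcal/mol. On the size of the gap, the blind forecast of 4.0 kcal/mol for the gap by which path 2 would lie below the other, both barriers taken in electronic energy above the separated molecules at ωB97M-V/def2-TZVP//B3LYP-D3(BJ)/def2-SVP in the gas phase, came out 5.1 kcal/mol too large.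

I turn to the two transition states. In each, the aldehyde carbonyl is s-trans to the reacting C2-C4 double bond. I want to know how far the new bonds have come on each path. Bond orders are Wiberg bond orders in the IAO basis, at B3LYP-D3(BJ)/def2-SVP.

I take path 2 first. C9-C4 has covered 16% of the way to its product bond order at the transition state of path 2, and C6-C2 has covered 27% of the way to its product bond order. The two forming bonds have made 21% of their change in bond order on average. That structure has a synchronicity of 0.75 at the transition state of path 2.

Path 1 gets the same questions. C9-C2 has covered 27% of the way to its product bond order at the transition state of path 1, and C6-C4 has covered 14% of the way to its product bond order. The two forming bonds have made 21% of their change in bond order on average. That structure has a synchronicity of 0.70 at the transition state of path 1.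

Now I set the two barriers side by side from their common zero. The barrier in electronic energy above the separated molecules at ωB97M-V/def2-TZVP//B3LYP-D3(BJ)/def2-SVP in the gas phase of path 2 lies 1.1 kcal/mol above that of path 1. I commit to the verdict: path 1 is favoured over path 2, of the paths computed.

What sets the two saddle points apart? I start with the bond-order progress. The mean share of their change in bond order that the two forming bonds have made at the transition state of path 1, 21%, and that at the transition state of path 2, 21%, are about the same. And where do they stand along the path? The transition state is early in both paths.

Next I look at the two products. The reaction energy in electronic energy between the separate, relaxed molecules of the two sides at ωB97M-V/def2-TZVP//B3LYP-D3(BJ)/def2-SVP in the gas phase on path 1, -72.7 kcal/mol, is lower than that on path 2, -71.4 kcal/mol.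

One comparison remains, at the level used for the geometries. The barrier in electronic energy above the separated molecules at B3LYP-D3(BJ)/def2-SVP in the gas phase on path 2, 0.9 kcal/mol, is higher than that on path 1, -0.7 kcal/mol.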